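An ethoxy group and a methyl ester sit on neighbouring ring carbons of `CCOC1=C(C(=O)OC)[C@H]2C=C[C@@H]1O2`, and the reaction as drawn is `CCO[C:5]1=[C:4](C(=O)OC)[C@@H:2]2O[C@H:3]1[CH:1]=[CH:7]2>>CCO[c:5]1[c:4](C(=O)OC)[cH:2]o[cH:3]1.[CH:7]#[CH:1]`. The step drawn here, read from left to right, is a retro-Diels-Alder loss of an alkyne from a 7-oxanorbornadiene to a furan.

Reading the labels, the ethoxy group is attached through its oxygen to C5, and the ester group through its carbonyl carbon to C4. C4 and C5 share one of the two ring double bonds. The other ring double bond, C1-C7, has one hydrogen on each carbon and no other group.

The skeleton is a six-membered carbon ring with a single oxygen atom bridging two opposite ring carbons. Those two bridgehead carbons are C2 and C3. Each bears one hydrogen and the bridging oxygen, and each is bonded to one carbon of either double bond: C2 to C4 and C7, C3 to C5 and C1. The ester-bearing C4 is therefore the neighbour of C2, and the ethoxy-bearing C5 is the neighbour of C3.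

Two bonds break in this step: C2-C7 and C3-C1. These are the two single bonds that tie the unsubstituted two-carbon unit to the bridgeheads. That unit leaves as the alkyne `[CH:7]#[CH:1]`, and C1-C7 rises to a triple bond. The two carbon-oxygen bonds of the bridge stay in place.

What remains is the furan `CCO[c:5]1[cH:3]o[cH:2][c:4]1C(=O)OC`, with the former bridging oxygen as its ring oxygen. C2-C4 and C5-C3 each rise to a double bond, and C4-C5 drops to a single bond.

In this class one molecule passes through the saddle point; level, geometries and harmonic frequencies: B3LYP-D3(BJ)/def2-SVP, gas phase; both barriers count from the reactant at its lowest located minimum. Added here is the change in zero-point energy, the energy that a molecule's vibrations keep even at absolute zero. The barrier goes from 42.3 kcal/mol in electronic energy to 38.8 kcal/mol with zero-point energy: by -3.5 kcal/mol. 196 reactions of the class are counted: their median correction is -2.9 kcal/mol, and four of five run from -3.4 kcal/mol to -2.3 kcal/mol. For a further reaction of the class: its electronic barrier less 2.9 kcal/mol, margin 0.6 kcal/mol: enough in at least four of five counted reactions. 42.3 kcal/mol less 2.9 kcal/mol leaves 39.4 kcal/mol; computed: 38.8 kcal/mol; the gap, 0.6 kcal/mol, lies inside the margin.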